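Take the step as drawn, and read off the groups on its reacting atoms: `COC(=O)[N-:3][N+:6](C)=[CH2:8].CC[C:2]#[C:4]C>>CC[C:2]1=[C:4](C)[N:3](C(=O)OC)[N:6](C)[CH2:8]1`.

As drawn, from left to right, this step is a 1,3-dipolar cycloaddition of an azomethine imine to an alkyne.

Start with the molecule on the left, `COC(=O)[N-:3][N+:6](C)=[CH2:8]`. What sits at N3? A formal negative charge and a methoxycarbonyl group. N6, its neighbour, carries a formal positive charge and a methyl group, and a double bond joins it to C8, a methylene end. And the partner, `CC[C:2]#[C:4]C`? It is an alkyne with the triple bond C2-C4; an ethyl group sits on C2 and a methyl group on C4.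

Now turn to the product side, `CC[C:2]1=[C:4](C)[N:3](C(=O)OC)[N:6](C)[CH2:8]1`. What do you find there? One ring of five atoms, two of them neighbouring nitrogens. Which bonds are new? C8-C2 forms, which joins the methylene end to the carbon with the ethyl group. N3-C4 forms, which joins the nitrogen with the methoxycarbonyl group to the carbon with the methyl group. Which bonds are gone? As drawn, no bond breaks: C8-N6 drops to a single bond, and C2-C4 is a double bond in the ring. And the formal charges? You find none on N3 or N6 in the product.

One set of geometries, optimised at B3LYP-D3(BJ)/def2-SVP, serves both levels; each reaction energy is taken between the separate, relaxed molecules of the two sides; all energies are electronic energies in the gas phase.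

The reaction energy of this step is -65.7 kcal/mol at B3LYP-D3(BJ)/def2-SVP, -64.8 kcal/mol at ωB97M-V/def2-TZVP; that is a shift of +0.9 kcal/mol.

Among the 137 steps counted for this class, the shift has a median of +1.7 kcal/mol, eight of ten from +0.7 kcal/mol to +2.8 kcal/mol; this step is among those counted and lies inside that span.

On a further step of the class, add 1.7 kcal/mol to its reaction energy at B3LYP-D3(BJ)/def2-SVP to estimate the one at ωB97M-V/def2-TZVP, usually to within 1.1 kcal/mol, as far as that span reaches from the median; the margin is on the shift between the two levels alone, not on how accurate either level is.

Worked on this step, -65.7 kcal/mol plus 1.7 kcal/mol makes -64.0 kcal/mol; the value computed at ωB97M-V/def2-TZVP is -64.8 kcal/mol, a gap of 0.8 kcal/mol, inside the margin.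

How often such an estimate holds was counted on some computed cases of the class; for further cases it may hold less often.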